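Notes to self on this one: read the two molecules as drawn before anything else. One of them is `c1ccc([C:1]#[N+:3][S-:8])cc1`. A phenyl ring sits on C1, C1 carries a triple bond to N3, and N3 ends in S8. N3 bears the formal positive charge and S8 the formal negative one. So the two ends of this three-atom chain are very different: a carbon with a phenyl ring on one side, a bare sulfur on the other. The other molecule is `COC(OC)[C:7]#[CH:2]`, with a triple bond between C7 and C2. C2 is the bare end and carries only its hydrogen. C7 carries the acetal carbon, which bears two methoxy groups.

Each end of the chain has to meet an end of the alkyne, and two orientations are open. Two bonds form on each path. One orientation is `c1ccc([C:1]#[N+:3][S-:8])cc1.COC(OC)[C:7]#[CH:2]>>COC(OC)[c:7]1[s:8][n:3][c:1](-c2ccccc2)[cH:2]1`, where C1-C2 and S8-C7 form. The acetal then stands on the ring atom beside sulfur, and C2 with its hydrogen lies between the acetal and the phenyl ring. This is the substituted carbon at sulfur path. The other orientation is `c1ccc([C:1]#[N+:3][S-:8])cc1.COC(OC)[C:7]#[CH:2]>>COC(OC)[c:7]1[c:1](-c2ccccc2)[n:3][s:8][cH:2]1`, where C1-C7 and S8-C2 form. Now the acetal and the phenyl ring stand on neighbouring ring atoms, and C2 with its hydrogen ends up on sulfur. This is the substituted carbon at carbon path.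

The forecaster reasoned that the substituted carbon at carbon path would force the acetal and the phenyl ring to approach each other closely at the forming bond. The forecaster thought that the large radius and long bonds of sulfur would keep the acetal away from the phenyl ring on the other path. It judged that the acetal on C7 should polarise the alkyne only weakly. It reasoned that an electronic preference this weak would leave the argument from the two groups standing. The forecaster expected that the substituted carbon at sulfur path would have the lower barrier, and it guessed a definite size for the gap between the two barriers.

To the energies. The setting, unless another is named: electronic energy, ωB97M-V/def2-TZVP//B3LYP-D3(BJ)/def2-SVP, the gas phase, with a barrier measured from the separated molecules. The blind forecast that the substituted carbon at sulfur path would have the lower barrier does not hold: the barrier in electronic energy above the separated molecules at ωB97M-V/def2-TZVP//B3LYP-D3(BJ)/def2-SVP in the gas phase on the substituted carbon at sulfur path, 10.0 kcal/mol, is higher than that on the substituted carbon at carbon path, 8.3 kcal/mol. On the size of the gap, the blind forecast of 2.0 kcal/mol for the gap by which the substituted carbon at sulfur path would lie below the other, both barriers taken in electronic energy above the separated molecules at ωB97M-V/def2-TZVP//B3LYP-D3(BJ)/def2-SVP in the gas phase, came out 3.7 kcal/mol too large.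

Next, the geometry of the saddle points. Bond orders are Wiberg bond orders in the IAO basis, at B3LYP-D3(BJ)/def2-SVP.

One saddle point pairs C1 with C2 and S8 with C7. The optimised structure has C1-C2 at 2.33 Å and S8-C7 at 2.72 Å at the transition state of the substituted carbon at sulfur path. How far have these two bonds come? C1-C2 has made 18% of its change in bond order, and S8-C7 has made 17% of its change in bond order. At the transition state of the substituted carbon at sulfur path, C1-C2 and S8-C7 are about equally far along.

The rival saddle point pairs C1 with C7 and S8 with C2. Here the calculation has C1-C7 at 2.33 Å and S8-C2 at 2.65 Å at the transition state of the substituted carbon at carbon path. The same question for this pair of bonds: C1-C7 has made 18% of its change in bond order, and S8-C2 has made 21% of its change in bond order. S8-C2 and C1-C7 are about equally far along at the transition state of the substituted carbon at carbon path.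

Where do the two saddle points stand on their paths? The transition state is early in both paths.

Now the two barriers side by side. The barrier in electronic energy above the separated molecules at ωB97M-V/def2-TZVP//B3LYP-D3(BJ)/def2-SVP in the gas phase of the substituted carbon at sulfur path lies 1.7 kcal/mol above that of the substituted carbon at carbon path. The substituted carbon at carbon path is favoured over the substituted carbon at sulfur path, of the paths computed.

Then the products at the end of each path. The reaction energy in electronic energy between the separate, relaxed molecules of the two sides at ωB97M-V/def2-TZVP//B3LYP-D3(BJ)/def2-SVP in the gas phase on the substituted carbon at sulfur path, -90.3 kcal/mol, is lower than that on the substituted carbon at carbon path, -88.6 kcal/mol.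

A second pair of barriers closes these notes: the barrier in electronic energy above the separated molecules at B3LYP-D3(BJ)/def2-SVP in the gas phase on the substituted carbon at carbon path, 4.4 kcal/mol, is lower than that on the substituted carbon at sulfur path, 6.0 kcal/mol.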